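`CS(=O)(=O)[N:1]=[N+:6]=[N-:9].Cc1ccc(C[C:5]#[CH:8])cc1`

Two bonds have to be made, N1-C5 and N9-C8, in `CS(=O)(=O)[N:1]=[N+:6]=[N-:9].Cc1ccc(C[C:5]#[CH:8])cc1>>Cc1ccc(C[c:5]2[n:1](S(C)(=O)=O)[n:6][n:9][cH:8]2)cc1`. I start with the atoms. N1 is the azide nitrogen that carries the methylsulfonyl group. The sulfur of that group is bonded to N1, to two oxygens and to a methyl group. N6 is the central nitrogen, with the formal plus charge. N9 is the terminal nitrogen, with the formal minus charge. On the other partner, C5 is the inner alkyne carbon. It carries the methylene group that links to the benzene ring. That ring has a methyl group para to the methylene link. C8 is the terminal alkyne carbon and carries the hydrogen. C5 and C8 share the triple bond, C5-C8. The drawing pairs N1 with C5 and N9 with C8. I commit to that pairing.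

The step drawn here, read from left to right, is a 1,3-dipolar cycloaddition of an azide to an alkyne.

The product holds a new five-membered ring of three nitrogens and two carbons. Going round it, I meet N1, N6, N9, C8 and C5. The methylsulfonyl group stays on N1, the methylene group stays on C5, and C8 keeps its hydrogen. That settles the bookkeeping of the drawing. Four atoms now have my attention, and I take the path from the reactant end onward.

I need to fix my terms for the numbers. For this path, the level is B3LYP-D3(BJ)/def2-SVP in the gas phase and the energies are given in electronic energy, unless something else is named; a barrier is counted from the complex of the two partners. Also, by bond order is meant the Wiberg bond order in the IAO basis.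

Now I watch the pairs N1 and C5, N9 and C8. At 1% of the stretch of the path in which the bonds change the electronic energy at B3LYP-D3(BJ)/def2-SVP in the gas phase is 12.3 kcal/mol above the complex of the two partners, with N1-C5 at 2.47 Å (bond order 0.06), N9-C8 at 2.50 Å (0.07).

Where does the transition state lie? The transition state comes at 30% of the stretch of the path in which the bonds change.

How high is it? I note a barrier in electronic energy above the complex of the two partners at B3LYP-D3(BJ)/def2-SVP in the gas phase that comes to 18.9 kcal/mol. Next to it I write a barrier in electronic energy above the complex of the two partners at ωB97M-V/def2-TZVP//B3LYP-D3(BJ)/def2-SVP in the gas phase that comes to 23.1 kcal/mol.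

How far have the forming bonds changed at that saddle point? The two forming bonds have made 22% of their change in bond order at the transition state, on average: by that measure (under 40% early, over 60% late) it is early; where it lies on the way, in per cent of the stretch, is another measure.

I also record the shape of the path. Along the path the bonds change in one stage.

I go on to the two new bonds, N1-C5 and N9-C8. At 100% of the stretch of the path in which the bonds change the electronic energy at B3LYP-D3(BJ)/def2-SVP in the gas phase is 47.4 kcal/mol below the complex of the two partners, with N1-C5 at 1.48 Å (bond order 1.12), N9-C8 at 1.39 Å (1.27). At 100% of that stretch the path is not yet at its end: the energy there lies 12.6 kcal/mol above the minimum at the product end of the path. I close on a -60.0 kcal/mol reaction energy in electronic energy between the minima at the two ends of the path at B3LYP-D3(BJ)/def2-SVP in the gas phase.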